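Let us draw the reaction as it stands: `C/[N+:5]([CH2-:4])=[CH:9]/c1ccc(F)cc1.FC(F)(F)[C:3]#[CH:6]>>C[N:5]1[CH2:4][CH:6]=[C:3](C(F)(F)F)[C@H:9]1c1ccc(F)cc1`. Read the left side. The methylene end C4 sits on N5, N5 carries a methyl group and a formal positive charge, and C9 is double-bonded to N5 and carries the 4-fluorophenyl ring. On the alkyne, C3 bears the trifluoromethyl group and C6 bears a hydrogen. Two bonds form, C9-C3 and C4-C6. The product has a ring of five atoms with a double bond in it.

Now we make one change: `[CH2-:4]/[N+:5](C)=[CH:9]\c1ccc([N+](=O)[O-])cc1`. The change sits on the ring attached to C9, an atom that gains a bond: the fluorine at the para position becomes a nitro group. The alkyne stays as it is.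

What would a forecaster make of this from the structures alone? The forecaster reasoned that donation from the filled orbital of the molecule holding N5 into the empty orbital of the alkyne would control the reaction. It judged that lowering that filled orbital should slow the reaction. In the forecaster's view the para fluorine would be nearly neutral. The nitro group should pull negative charge out onto the ring and its oxygens. The forecaster argued that this would stabilize the free reactant and make it a poorer donor, and that this should raise the barrier. The forecaster concluded that the 4-fluorophenyl member would have the lower barrier, and it guessed a size for the gap.

Here the level is ωB97M-V/def2-TZVP//B3LYP-D3(BJ)/def2-SVP in the gas phase, energies are told in electronic energy and a barrier is measured from the separated molecules, save where something else is named. On the direction of the effect, the blind forecast that the 4-fluorophenyl member would have the lower barrier holds: the barrier in electronic energy above the separated molecules at ωB97M-V/def2-TZVP//B3LYP-D3(BJ)/def2-SVP in the gas phase for the 4-nitrophenyl member, -2.2 kcal/mol, is higher than that for the 4-fluorophenyl member, -3.8 kcal/mol. The blind forecast of 2.0 kcal/mol for the gap by which the 4-fluorophenyl member would lie below the other, both barriers taken in electronic energy above the separated molecules at ωB97M-V/def2-TZVP//B3LYP-D3(BJ)/def2-SVP in the gas phase, came out 0.4 kcal/mol too large, which counts as a hit. Written as one difference, the barrier in electronic energy above the separated molecules at ωB97M-V/def2-TZVP//B3LYP-D3(BJ)/def2-SVP in the gas phase of the 4-nitrophenyl member lies 1.6 kcal/mol above that of the 4-fluorophenyl member.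

Now we look at the two transition states and take the new bonds one at a time. The charges are IAO charges and the bond orders are of Wiberg's kind, in the IAO basis, at B3LYP-D3(BJ)/def2-SVP. The transition state is early in both members. The change stands on the ring at C9. The bond to look at next is C9-C3, the one that C9 itself makes. C9-C3 at the transition state of the 4-nitrophenyl member, 2.54 Å, is shorter than that bond at the transition state of the 4-fluorophenyl member, 2.66 Å. We walk over to the methylene end and its bond, C4-C6. C4-C6 at the transition state of the 4-nitrophenyl member, 2.44 Å, is shorter than that bond at the transition state of the 4-fluorophenyl member, 2.52 Å. Now we read each member on its own. C4-C6 at the transition state of the 4-fluorophenyl member, 2.52 Å, is shorter than C9-C3, 2.66 Å, and C4-C6 and C9-C3 are about equally far along at the transition state of the 4-fluorophenyl member. C9-C3 at the transition state of the 4-nitrophenyl member, 2.54 Å, is longer than C4-C6, 2.44 Å.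

What about the charges on the reacting carbons? The two members are about the same in the charge on C9, the charge on C3 and the charge on C6, all at the transition state. Then we read C4: the charge on C4 at the transition state of the 4-fluorophenyl member, -0.30 e, is more negative than that at the transition state of the 4-nitrophenyl member, -0.26 e.

Where does the step end? The reaction energy in electronic energy between the separate, relaxed molecules of the two sides at ωB97M-V/def2-TZVP//B3LYP-D3(BJ)/def2-SVP in the gas phase for the 4-fluorophenyl member, -94.2 kcal/mol, is lower than that for the 4-nitrophenyl member, -91.1 kcal/mol.

How does the barrier go with the C4-C6 distance at the transition state?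

In this pair the lower barrier in electronic energy above the separated molecules at ωB97M-V/def2-TZVP//B3LYP-D3(BJ)/def2-SVP in the gas phase goes with the longer C4-C6 distance at the transition state.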